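Notes to myself on a carbon shift. At the reactant end of the path the molecule is `[H]/[C-]=[N+](NO)\C(C)=N/[H]`, and the reaction as drawn is `[H]/N=[C:4](C)\[N+:7](NO)=[C-:2]/[H]>>[H]/N=[C:4](C)\[CH:2]=[N:7]/NO`.

Reading the left side: C2 carries one hydrogen and the formal negative charge, and it has a double bond to N7. N7 carries the formal positive charge and has three neighbours: C2, C4 and the nitrogen of the hydroxyamino group. C4 carries the methyl group and a double bond to an imine nitrogen, which has its own hydrogen. The two formal charges therefore sit on adjacent atoms, and C4 is attached to the positive one.

Reading the right side: C4 still carries the methyl group and the imine nitrogen, and in the product its third neighbour is C2. C2 keeps its hydrogen and its double bond to N7. N7 keeps the hydroxyamino nitrogen and has two neighbours. This structure is drawn with no formal charges.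

So two bonds change: C4-C2 forms and C4-N7 breaks. The atom that moves is C4, going from one end of the double bond to the other and taking the methyl group and the imine nitrogen with it. The hydroxyamino group and the hydrogen on C2 stay on the atoms that hold them in the drawing.

Two things to pin down along the path are the position of the transition state and its height. Conventions, so that I don't mix them up later: unless something else is named, an energy here is an electronic energy at B3LYP-D3(BJ)/def2-SVP in the gas phase, and a barrier is counted from the minimum at the reactant end of the path. Likewise, bond orders are Wiberg bond orders in the IAO basis and charges are IAO charges.

Look at C4-C2 and C4-N7. 5% into the stretch of the path in which the bonds change, the electronic energy at B3LYP-D3(BJ)/def2-SVP in the gas phase stands at 20.5 kcal/mol above the minimum at the reactant end of the path; C4-C2 is 2.22 Å long (bond order 0.10), C4-N7 is 1.50 Å long (0.87).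

Where does the transition state lie? The transition state lies at 47% of the stretch of the path in which the bonds change. Judged by how far the bond changes have come, the transition state is central, and the path runs in one stage.

How high does it stand? The climb comes out as a 42.7 kcal/mol barrier in electronic energy above the minimum at the reactant end of the path at B3LYP-D3(BJ)/def2-SVP in the gas phase. Beside it stands a 41.6 kcal/mol barrier in electronic energy above the minimum at the reactant end of the path at ωB97M-V/def2-TZVP//B3LYP-D3(BJ)/def2-SVP in the gas phase.

On the product side of the saddle point, back to C4-C2 and C4-N7. 97% into the stretch of the path in which the bonds change, the electronic energy at B3LYP-D3(BJ)/def2-SVP in the gas phase stands at 8.7 kcal/mol above the minimum at the reactant end of the path; C4-C2 is 1.57 Å long (bond order 0.95), C4-N7 is 2.19 Å long (0.06).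

The point at 97% of that stretch is not the path's end: its energy stands 54.3 kcal/mol above the minimum at the product end of the path. The step has a reaction energy of -45.6 kcal/mol in electronic energy between the minima at the two ends of the path at B3LYP-D3(BJ)/def2-SVP in the gas phase.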